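`COC(=O)[C:4]1=[CH:7][CH:5]=[CH:8]C1.COC(=O)C[CH:9]=[O:2]`

Six atoms make the ring in which the bonds change: C4, C7, C5 and C8 of the diene, then C9 and O2 of the aldehyde group. The whole step as drawn: `COC(=O)[C:4]1=[CH:7][CH:5]=[CH:8]C1.COC(=O)C[CH:9]=[O:2]>>COC(=O)C[C@H:9]1[C@H:8]2C[C@:4](C(=O)OC)([CH:7]=[CH:5]2)[O:2]1`. The step drawn here, read from left to right, is a hetero-Diels-Alder reaction of a diene with a heterodienophile.

Reading the two sides, for later me. In `COC(=O)[C:4]1=[CH:7][CH:5]=[CH:8]C1` the drawn double bonds are C7-C4 and C8-C5, C5-C7 is the single bond between them, and C4 carries the ester group. In `COC(=O)C[CH:9]=[O:2]` C9 is the aldehyde carbon, double-bonded to O2, and it carries a methylene group with a second ester group on it. Two bonds form: C8-C9 and C4-O2. C7-C4, C8-C5 and C9-O2 each drop to a single bond, and C5-C7 rises to a double bond. In the product `COC(=O)C[C@@H:9]1[O:2][C@@:4]2(C(=O)OC)[CH:7]=[CH:5][C@@H:8]1C2` the unlabelled ring methylene of the diene bridges C8 and C4, and O2 links C4 to C9. The saddle point in these notes is the exo one, and s-trans: the oxygen of the non-reacting carbonyl group on C4 lies on the side of its bond to C4 away from the double bond C7-C4.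

Open questions. How high is this saddle point? What does "the barrier" mean here, when one saddle point can be quoted as several numbers, all correct? How far does the number move when the geometries stay put and only the level changes? And where does the path end?

The setting, unless another is named: electronic energy, ωB97M-V/def2-TZVP//B3LYP-D3(BJ)/def2-SVP, the gas phase, with a barrier measured from the separated molecules. The calculation assigns the step a 22.6 kcal/mol barrier in electronic energy above the separated molecules at ωB97M-V/def2-TZVP//B3LYP-D3(BJ)/def2-SVP in the gas phase.

Now the same geometries at other levels. With the saddle point and the minima on both sides kept as optimised at B3LYP-D3(BJ)/def2-SVP, the barrier in electronic energy above the separated molecules in the gas phase comes to 18.9 kcal/mol at B3LYP-D3(BJ)/def2-SVP, 18.1 kcal/mol at B3LYP-D3(BJ)/6-31G(d), 20.5 kcal/mol at M06-2X/6-31G(d), 21.5 kcal/mol at ωB97X-D/def2-SVP and 22.6 kcal/mol at ωB97M-V/def2-TZVP.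

Next, the shifts, one at a time. With B3LYP-D3(BJ)/def2-SVP as the reference, B3LYP-D3(BJ)/6-31G(d)//B3LYP-D3(BJ)/def2-SVP moves the barrier, counted from the separated molecules, by no more than 0.8 kcal/mol, in electronic energy in the gas phase: the two values count as about the same. With B3LYP-D3(BJ)/def2-SVP as the reference, M06-2X/6-31G(d)//B3LYP-D3(BJ)/def2-SVP gives a barrier, counted from the separated molecules, that is 1.6 kcal/mol higher, in electronic energy in the gas phase. With B3LYP-D3(BJ)/def2-SVP as the reference, ωB97X-D/def2-SVP//B3LYP-D3(BJ)/def2-SVP gives a barrier, counted from the separated molecules, that is 2.6 kcal/mol higher, in electronic energy in the gas phase.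

Last question, where the step leads. The path has a 3.4 kcal/mol reaction energy in electronic energy between the minima at the two ends of the path at B3LYP-D3(BJ)/def2-SVP in the gas phase. It also has a -3.3 kcal/mol reaction energy in electronic energy between the minima at the two ends of the path at ωB97M-V/def2-TZVP//B3LYP-D3(BJ)/def2-SVP in the gas phase.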